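`O=[S@:8]1[CH2:3][CH:4]=[CH:9][C@H:7](c2ccccc2Cl)[O:2]1`

The ring of atoms in which the bonds change runs S8, C3, C4, C9, C7, O2, and the reaction is drawn here: `O=[S@:8]1[CH2:3][CH:4]=[CH:9][C@H:7](c2ccccc2Cl)[O:2]1>>O=[S:8]=[O:2].Clc1ccccc1/[CH:7]=[CH:9]\[CH:4]=[CH2:3]`. As drawn, from left to right, this step is a retro-hetero-Diels-Alder loss of sulfur dioxide from a sultine to a diene.

The sultine `O=[S@:8]1[CH2:3][CH:4]=[CH:9][C@H:7](c2ccccc2Cl)[O:2]1` is a six-membered ring as drawn. S8 carries one oxygen outside the ring and is bonded to the ring oxygen O2 and to the methylene carbon C3. C3 is joined to C4, C4 has a double bond to C9, and C9 is joined to C7. C7 bears one hydrogen and an ortho-chlorophenyl group, and its bond to O2 closes the ring. The reactant has stereocentres at S8 and C7.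

Two bonds break in the same step: C3-S8 and C7-O2. On the sulfur side the product is sulfur dioxide, `O=[S:8]=[O:2]`. O2-S8 rises to a double bond, and S8 now bears two doubly bonded oxygens and no carbon. The carbon product is the open-chain diene `[CH2:3]=[CH:4]/[CH:9]=[CH:7]\c1ccccc1Cl`. C3-C4 and C9-C7 each rise to a double bond, and C4-C9 drops to a single bond. C3 is now a terminal methylene, and the aryl group on C7 stands cis to C4 across the new C9-C7 double bond.

Measured from the reactant at its lowest located minimum, the two barriers share one level, B3LYP-D3(BJ)/def2-SVP, which also gave geometries and harmonic frequencies; the gas counts as ideal, 1 atm, 298.15 K; in this class one molecule passes through the saddle point. To reach a free energy of activation the electronic barrier is corrected for zero-point energy, for thermal enthalpy and, through minus the temperature times its change, for entropy. For this step the calculation gives 24.6 kcal/mol in electronic energy and 22.6 kcal/mol in free energy: its correction is -2.0 kcal/mol. The entropy term alone comes to -0.3 kcal/mol: a single molecule keeps its translation and nearly all its rotation on the way to the saddle point. 324 steps of the class are counted: their median correction is -1.9 kcal/mol, and four of five run from -2.3 kcal/mol to -1.2 kcal/mol; this step's correction lies inside that range. With only the electronic barrier of a further step in hand: take off 1.9 kcal/mol, keep 0.7 kcal/mol as margin; at least four of five counted steps lay inside. What the median correction gives here, 22.7 kcal/mol, misses the computed 22.6 kcal/mol by 0.1 kcal/mol: inside the margin.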